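`c1csc([C:4]#[N+:2][O-:3])c1.C/[CH:9]=[CH:1]\C(F)(F)F`

Study note: one saddle point, and the several numbers that all get called its barrier.

Five atoms make up the ring in which the bonds change: C4, N2 and O3 from one molecule, C9 and C1 from the other. The step as drawn is `c1csc([C:4]#[N+:2][O-:3])c1.C/[CH:9]=[CH:1]\C(F)(F)F>>C[C@@H:9]1[O:3][N:2]=[C:4](c2cccs2)[C@@H:1]1C(F)(F)F`. As drawn, from left to right, this step is a 1,3-dipolar cycloaddition of a nitrile oxide to an alkene. Reading the drawing: C4 carries the thiophene ring, with N2 and then O3 strung out behind it in a line of three atoms. In the other partner, C9 carries a methyl group and C1 the trifluoromethyl group. Two bonds form, C4-C1 and O3-C9. C1-C9 drops to a single bond, and C4-N2 drops from a triple to a double bond.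

So what is open? How high is the saddle point above the two separated molecules? How far does that figure move when the kind of energy changes? And how far does it move when only the method changes and the geometries stay put?

The convention for these notes comes now: the level is ωB97M-V/def2-TZVP//B3LYP-D3(BJ)/def2-SVP in the gas phase, the energies are given in electronic energy and a barrier is counted from the separated molecules, unless something else is named. The starting figure is a barrier that comes to 11.0 kcal/mol above the separated molecules, in electronic energy at ωB97M-V/def2-TZVP//B3LYP-D3(BJ)/def2-SVP in the gas phase.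

Now the kinds of energy, one at a time. Zero-point energy is the energy that the vibrations of a molecule retain in their lowest quantum state. With that term included, the step has a barrier that comes to 11.8 kcal/mol above the separated molecules, in electronic energy with zero-point energy at ωB97M-V/def2-TZVP//B3LYP-D3(BJ)/def2-SVP in the gas phase. Enthalpy comes next, with a barrier that comes to 11.3 kcal/mol above the separated molecules, in enthalpy at ωB97M-V/def2-TZVP//B3LYP-D3(BJ)/def2-SVP in the gas phase. Free energy is the next switch, and the calculation finds a barrier that comes to 25.1 kcal/mol above the separated molecules, in free energy (harmonic, 1 atm) at ωB97M-V/def2-TZVP//B3LYP-D3(BJ)/def2-SVP in the gas phase. As a shift, the barrier, counted from the separated molecules, rises by 14.1 kcal/mol when free energy (harmonic, 1 atm) takes the place of electronic energy at B3LYP-D3(BJ)/def2-SVP in the gas phase. Changing the treatment of the low modes gives a barrier that comes to 25.9 kcal/mol above the separated molecules, in free energy (low modes after Grimme, 1 atm) at ωB97M-V/def2-TZVP//B3LYP-D3(BJ)/def2-SVP in the gas phase.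

The standard state is the remaining switch. The harmonic figure becomes a barrier that comes to 23.2 kcal/mol above the separated molecules, in free energy (harmonic, 1 M) at ωB97M-V/def2-TZVP//B3LYP-D3(BJ)/def2-SVP in the gas phase. With the low modes treated as well, the saddle point stands at a barrier that comes to 24.0 kcal/mol above the separated molecules, in free energy (low modes after Grimme, 1 M) at ωB97M-V/def2-TZVP//B3LYP-D3(BJ)/def2-SVP in the gas phase.

Next, the methods, on geometries left untouched. With the saddle point and the minima on both sides kept as optimised at B3LYP-D3(BJ)/def2-SVP, the barrier in electronic energy above the separated molecules in the gas phase comes to 6.2 kcal/mol at B3LYP-D3(BJ)/def2-SVP, 4.4 kcal/mol at B3LYP-D3(BJ)/6-31G(d), 14.7 kcal/mol at M06-2X/def2-TZVP, 14.5 kcal/mol at ωB97X-D/def2-TZVP and 11.0 kcal/mol at ωB97M-V/def2-TZVP.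

Each method also gets its own shift, counted from the level of the geometries. To begin with, going from B3LYP-D3(BJ)/def2-SVP to B3LYP-D3(BJ)/6-31G(d)//B3LYP-D3(BJ)/def2-SVP, in electronic energy in the gas phase, lowers the barrier, counted from the separated molecules, by 1.8 kcal/mol. Then, going from B3LYP-D3(BJ)/def2-SVP to M06-2X/def2-TZVP//B3LYP-D3(BJ)/def2-SVP, in electronic energy in the gas phase, raises the barrier, counted from the separated molecules, by 8.5 kcal/mol. Also, going from B3LYP-D3(BJ)/def2-SVP to ωB97X-D/def2-TZVP//B3LYP-D3(BJ)/def2-SVP, in electronic energy in the gas phase, raises the barrier, counted from the separated molecules, by 8.3 kcal/mol.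

Where does the step lead? It ends in the ring product `C[C@@H]1ON=C(c2cccs2)[C@@H]1C(F)(F)F`.

The calculation finds a reaction energy that comes to -34.9 kcal/mol between the minima at the two ends of the path, in electronic energy at B3LYP-D3(BJ)/def2-SVP in the gas phase.

It also finds a reaction energy that comes to -43.1 kcal/mol between the minima at the two ends of the path, in electronic energy at ωB97M-V/def2-TZVP//B3LYP-D3(BJ)/def2-SVP in the gas phase.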